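`FC(F)(F)/[CH:2]=[CH:1]/[CH:8]=[CH2:9].NC(=O)[CH:4]=[CH2:5]>>NC(=O)[C@H:4]1[CH2:9][CH:8]=[CH:1][C@@H:2](C(F)(F)F)[CH2:5]1`

`F/[CH:2]=[CH:1]/[CH:8]=[CH2:9].NC(=O)[CH:4]=[CH2:5]>>NC(=O)[C@@H:4]1[CH2:9][CH:8]=[CH:1][C@H:2](F)[CH2:5]1`

The two reactions drawn here belong to one class: read from left to right, each is a Diels-Alder reaction.

The single change between the two structures is the group on C2: the trifluoromethyl member carries a trifluoromethyl group there, the fluoro member a fluorine atom. In each member that group belongs to an open-chain conjugated diene, whose four carbons run C9, C8, C1, C2, with double bonds at C9-C8 and C1-C2 and a single bond at C8-C1; C9 is a terminal methylene carbon. The second molecule is the same in both members: acrylamide, the dienophile, whose double bond C4-C5 joins C4, which bears the carbamoyl group, to the methylene carbon C5. In both reactions C9-C4 forms and C2-C5 forms, and no bond breaks. C9-C8 drops to a single bond, C1-C2 drops to a single bond, C4-C5 drops to a single bond, and C8-C1 rises to a double bond. The changed group sits directly on an atom that gains a bond. Each product is a cyclohexene, a ring of six carbons in the order C4, C9, C8, C1, C2, C5, with its one double bond at C8-C1; its two substituents stand on C4 and C2, with C5 between them.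

Which barrier is the lower is said only for gaps over 1.0 kcal/mol; either member's barrier starts from the separated molecules; one set of geometries, from the gas phase, serves both media; the numbers compared are electronic energies at B3LYP-D3(BJ)/def2-SVP. In the gas phase the calculation gives 10.1 kcal/mol for the trifluoromethyl member and 11.2 kcal/mol for the fluoro member; between the two lies a gap of 1.1 kcal/mol, the trifluoromethyl member being the lower. For the trifluoromethyl member the barrier in a conductor-like polarizable continuum model of toluene is 10.7 kcal/mol, for the fluoro member it is 11.7 kcal/mol: the two lie 1.0 kcal/mol apart, too close to call. With the change of medium the trifluoromethyl member's barrier moves by +0.6 kcal/mol and the fluoro member's by +0.5 kcal/mol; the fluoro member's barrier less the trifluoromethyl member's makes a gap of +1.1 kcal/mol before the change and of +1.0 kcal/mol after, a move of 0.1 kcal/mol. Across 3,493 counted pairs of 3,736 reactions in this class, 0.4 kcal/mol is the median size of a barrier's move and 0.2 kcal/mol that of a gap's; eight of ten gaps move by 0.5 kcal/mol or less; where the gap is called in the gas phase, in 2,041 pairs, the order holds in the conductor-like model of toluene in 1,891, turns in none and is too close to call in 150; this pair is one of those counted. Turning to a further pair of the class, the gap in the gas phase stands for the gap in the conductor-like model of toluene, give or take 0.5 kcal/mol in eight cases of ten; a single barrier is another matter: its median move, 0.4 kcal/mol, is at least twice the gap's, 0.2 kcal/mol; none of these numbers says how accurate the continuum model is. Here the gap moves by 0.1 kcal/mol and so lies within the 0.5 kcal/mol that eight of ten keep; the pair's order, called in the gas phase, comes too close to call in the conductor-like model of toluene.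

How often such an estimate holds was counted on some computed cases of the class; for further cases it may hold less often.

On the same geometries the more reliable ωB97M-V/def2-TZVP gives gas-phase barriers of 17.2 kcal/mol for the trifluoromethyl member and 17.7 kcal/mol for the fluoro member.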